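The bonds to account for in `c1c(c[c:2]c(OC[CH:9]=[CH2:8])c1NCCCN1CCN(CC1)C(c1ccc(cc1)F)c1ccc(cc1)F)C>>C1N(CCN(C1)C(c1ccc(F)cc1)c1ccc(cc1)F)CCCNc1cc(c[c:2]2c1OC[C@H:9]2[CH2:8])C` are few: C9-C2 has to form, and no drawn bond has to break. C8-C9 falls to a single bond. The reaction is a five-membered ring closure by an aryl radical on an allyl group. In the reactant the unpaired electron sits on C2, a ring carbon bonded to the carbon that carries the oxygen and to a ring carbon that bears a hydrogen. The oxygen holds the allyl group through its methylene carbon, with C9 as the inner alkene carbon and C8 as the terminal one. The amino side chain stands on the ring carbon beside the oxygen-bearing carbon, and a methyl group stands elsewhere on the same ring. The new ring in the product has five members, one of them the oxygen. It holds C2 and C9, while C8 stays outside it and carries the unpaired electron.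

Two questions are open. How close are C9 and C2 in the transition structure, and how much of the double bond between C8 and C9 has gone there? The reactant shows C8-C9 at 1.32 Å at the path's reactant end. The transition state shows C9-C2 of length 2.30 Å in the transition state, with C8-C9 at 1.34 Å at the saddle. The product has C9-C2 measuring 1.52 Å in the path's last minimum, with C8-C9 at 1.48 Å at the path's end.

How large is the barrier, and where does the step finish? Here energies are gas-phase electronic energy, counted from the minimum on the reactant side. Both energies and geometries were obtained with OrbMol v2, which is a neural network potential. The computation finds a 3.3 kcal/mol barrier for this ring closure. The step finishes with a reaction energy of -33.4 kcal/mol from one end of the path to the other. The barrier is that of a single initial conformer. The potential approximates ωB97M-V in def2-TZVPD.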